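The bonds to be made and broken are read from the reaction as drawn, `COc1ccc(/[N:3]=[CH:8]/[CH:1]=[C:2](/C)[CH3:9])cc1>>COc1ccc([NH:3]/[CH:8]=[CH:1]\[C:2](C)=[CH2:9])cc1`: H9-N3 forms and H9-C9 breaks. The step drawn here, read from left to right, is a [1,5] sigmatropic shift of hydrogen from a methyl group, cis to the imine carbon and facing the lone pair of nitrogen, to the nitrogen of a 1-azadiene, giving a dienamine. On the left stands the imine. N3 carries a para-methoxyphenyl group and a double bond to C8, which bears one hydrogen and is joined to C1. C1 bears one hydrogen and has a double bond to C2. C2 bears two methyl groups; C9 is the carbon of one of them, and H9 is one of its three hydrogens. On the right stands the dienamine. N3 carries the former H9 and the para-methoxyphenyl group, and C8-N3 drops to a single bond. C1-C8 rises to a double bond, drawn with N3 and C2 cis across it. C2-C1 drops to a single bond. C9-C2 rises to a double bond, and C9, with two hydrogens, is a methylene end on C2, which also bears one methyl group. Neither side carries a formal charge. Electronic energies in the gas phase are used throughout; reaction energies are differences between the reactant and the product, each at its lowest located minimum; one set of geometries, optimised at B3LYP-D3(BJ)/def2-SVP, serves both levels. At M06-2X/def2-TZVP this step's reaction energy is 1.6 kcal/mol; at ωB97M-V/def2-TZVP it is 2.8 kcal/mol; that is a shift of +1.2 kcal/mol. Within the class, over 71 counted steps, the shift has a median of +1.1 kcal/mol, eight of ten from +0.7 kcal/mol to +1.4 kcal/mol; this step, one of those counted, lies inside that span. For a further step of this class, the estimate of the reaction energy at ωB97M-V/def2-TZVP is the value at M06-2X/def2-TZVP plus 1.1 kcal/mol, usually to within 0.4 kcal/mol (how far that span reaches from its median); such a margin covers the move from one level to the other and says nothing of the error left at the second. Applied to this step, the rule turns 1.6 kcal/mol into 2.7 kcal/mol (plus 1.1 kcal/mol); the calculation at ωB97M-V/def2-TZVP has 2.8 kcal/mol, a gap of 0.1 kcal/mol, inside the margin.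

How often such an estimate holds was counted on some computed cases of the class; for further cases it may hold less often.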